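Four bonds are at stake in `C[CH:7](C)C.N[NH:8][CH:5]=O>>C[C:7](C)(C)[CH:5]=O.N[NH2:8]`: C7-C5 and H7-N8 form, C7-H7 and N8-C5 break. Before any barrier is trusted for this exchange, what has to be known about the two molecules? On the left, C7 carries three methyl groups and the hydrogen H7, while N8 carries an amino group, its own hydrogen and C5, and C5 carries a doubly bonded oxygen and a hydrogen. On the right, C5 stands on C7 and the former H7 stands on N8, so the carbon and the nitrogen have traded partners. The oxygen on C5 and the amino group on N8 stay where they are. At the saddle point the reacting atoms C7, H7, N8 and C5 form a ring of four atoms.

That saddle point and the minima on both sides were optimised at B3LYP-D3(BJ)/def2-SVP, and B3LYP/def2-SVP and ωB97M-V/def2-TZVP are single points on those geometries. Three questions stand open before a barrier for this saddle point is quoted. What does the dispersion term do to the number? What does a change of functional and basis set in one move do to it? And how high is the barrier at each level? First the convention: unless something else is named, an energy here is an electronic energy at B3LYP-D3(BJ)/def2-SVP in the gas phase, and a barrier is counted from the separated molecules.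

Take the dispersion term, the one difference between the first two levels named. At B3LYP-D3(BJ)/def2-SVP, in electronic energy, the D3(BJ) dispersion term lowers the barrier, counted from the separated molecules, by 7.6 kcal/mol. Now the remaining level, which differs from the geometry's own in functional and in basis set. In electronic energy in the gas phase, the change from B3LYP-D3(BJ)/def2-SVP to ωB97M-V/def2-TZVP//B3LYP-D3(BJ)/def2-SVP raises the barrier, counted from the separated molecules, by 4.6 kcal/mol. With both shifts in hand, the barriers themselves can stand side by side. On the geometries optimised at B3LYP-D3(BJ)/def2-SVP, the saddle point's and those of the minima on both sides, the barrier in electronic energy above the separated molecules in the gas phase comes to 75.4 kcal/mol at B3LYP-D3(BJ)/def2-SVP, 83.0 kcal/mol at B3LYP/def2-SVP and 80.0 kcal/mol at ωB97M-V/def2-TZVP.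

Does the choice of level also bear on the energy between the two sides? That question leaves the saddle point aside and sets the molecules on the left against those on the right. In the same order as before, the calculation opens with a reaction energy in electronic energy between the separate, relaxed molecules of the two sides at B3LYP-D3(BJ)/def2-SVP in the gas phase that comes to 21.3 kcal/mol. Then comes a reaction energy in electronic energy between the separate, relaxed molecules of the two sides at B3LYP/def2-SVP//B3LYP-D3(BJ)/def2-SVP in the gas phase that comes to 23.0 kcal/mol. The last entry is a reaction energy in electronic energy between the separate, relaxed molecules of the two sides at ωB97M-V/def2-TZVP//B3LYP-D3(BJ)/def2-SVP in the gas phase that comes to 16.4 kcal/mol.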